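On seeing the two structures, the forecaster thought of a cycloaddition in which a three-atom unit closes onto a triple bond. To fix the names: partner A is `[CH:5]#[N+:9][CH2-:6]`, which bears C5, C6 and N9, and partner B is `C[C:8]#[C:3]COC`, which bears C3 and C8. Written with its labels, the reaction is `[CH:5]#[N+:9][CH2-:6].COC[C:3]#[C:8]C>>COC[C:3]1=[C:8](C)[CH:5]=[N:9][CH2:6]1`. The drawn structures show what has to happen. C5-C8 forms and C6-C3 forms, and the product `COC[C:3]1=[C:8](C)[CH:5]=[N:9][CH2:6]1` is a five-membered ring holding one nitrogen. In partner A the formal negative charge is drawn on the methylene carbon C6 and the formal positive charge on N9. In partner B the methyl group is bonded to C8 and the methoxymethyl group to C3.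

The forecaster reasoned that a dipole of this kind is very reactive and should need little energy to bend into shape. It reasoned that the alkyne is not activated and that its two substituents would add some cost. The barrier was therefore expected to stay small when counted from the complex of the two molecules.

On geometry, the forecaster pictured an uneven approach. It thought that the carbanion end C6 would attack C3 as the nucleophile, so that C6-C3 should be the shorter of the two forming distances. It expected C5-C8 to be the longer one, and it argued that the methyl-bearing end of the alkyne would be richer in electrons and that C5 would be the weaker nucleophile, though this last premise is probably mistaken, since in a dipole of this kind the nitrile carbon, here C5, is usually the more nucleophilic end. With a small barrier and a large release of energy, the forecaster concluded that the transition state should be early.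

Now to the optimised saddle point, starting with its geometry. On the side of the methyl group, the structure has a C5-C8 distance of 2.43 Å at the transition state. The forecast of 2.55 Å for C5-C8 was 0.12 Å too long, which counts as a hit. On the side of the methoxymethyl group, the same structure shows a C6-C3 distance of 2.47 Å. For this second contact, the forecast of 2.22 Å for C6-C3 was 0.25 Å too short. Set side by side, C5-C8 at the transition state, 2.43 Å, is shorter than C6-C3, 2.47 Å. For scale, the finished ring has a C5-C8 distance of 1.48 Å at the product end of the path and a C6-C3 distance of 1.51 Å. The saddle point carries a single imaginary frequency of 379i cm-1, and in that motion C5-C8 makes up 54% of the stretching of the two forming bonds in the imaginary mode.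

How do the orbitals of the two molecules face each other? In the calculation, the gap from the HOMO of partner A to the LUMO of partner B at B3LYP-D3(BJ)/def2-SVP, 6.6 eV, and the gap from the HOMO of partner B to the LUMO of partner A at B3LYP-D3(BJ)/def2-SVP, 6.5 eV, are about the same. As for the electrons that cross between the molecules, a word on definitions is needed: by bond order is meant the Wiberg bond order in the IAO basis, by charge the IAO charge, at B3LYP-D3(BJ)/def2-SVP. By that count, partner A has given up 0.09 e of charge at the transition state.

Next comes the height of the climb. The convention for energies: the level is ωB97M-V/def2-TZVP//B3LYP-D3(BJ)/def2-SVP in the gas phase and the energies are given in electronic energy, unless something else is named; a barrier is counted from the complex of the two partners. The neighbouring methods can be looked at on the same structures, among them a barrier of 12.4 kcal/mol in electronic energy above the complex of the two partners at B3LYP-D3(BJ)/def2-SVP in the gas phase. Another functional yields a barrier of 15.3 kcal/mol in electronic energy above the complex of the two partners at ωB97X-D/def2-TZVP//B3LYP-D3(BJ)/def2-SVP in the gas phase. A surrounding medium was tried as well: going from the gas phase to the SMD (solvation model based on density) continuum model of acetonitrile at B3LYP-D3(BJ)/def2-SVP, in electronic energy, moves the barrier, counted from the complex of the two partners, by 0.6 kcal/mol, which counts as about the same. On the product side of the path stands a reaction energy of -89.9 kcal/mol in electronic energy between the minima at the two ends of the path at ωB97M-V/def2-TZVP//B3LYP-D3(BJ)/def2-SVP in the gas phase. The reference method itself gives a barrier of 13.7 kcal/mol in electronic energy above the complex of the two partners at ωB97M-V/def2-TZVP//B3LYP-D3(BJ)/def2-SVP in the gas phase. The blind forecast of 9.0 kcal/mol for the barrier in electronic energy above the complex of the two partners at ωB97M-V/def2-TZVP//B3LYP-D3(BJ)/def2-SVP in the gas phase was 4.7 kcal/mol too low.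

What remains is how far the bonding has come at the top of the climb. The triple bond of partner B still has a C8-C3 bond order of 2.56 at the transition state, and inside partner A there is an N9-C6 bond order of 1.47. For the two new contacts, the bond order of C5-C8 at the transition state, 0.22, and that of C6-C3, 0.20, are about the same. Along the whole route, along the path the bonds change in one stage. Measured against the full change, on average the two forming bonds stand at 20% of their change in bond order at the transition state. Regarding the position of the saddle point on the path, the blind forecast that the transition state would be early holds: the transition state is early.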